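A: The first reaction is `C[O:6][CH2:4][NH:2][N:9](C)N>>C[O:6][NH:2][CH2:4][N:9](C)N`, and the second reaction is `[C@@H]12[N:7]=[CH:13][O:14][C@@H:12]1[CH2:3]2>>C1([NH:7][CH:13]=[O:14])[CH:3]=[CH:12]1`.

B: Take the first reaction. Start from O6 and walk along the chain.

A: What goes in is an open chain. A methyl group stands on O6, O6 is bonded to the methylene carbon C4, C4 is bonded to N2, and N2 is bonded to N9. N9 carries a methyl group and an amino group. The drawing has no ring and no double bond.

B: Name the bonds that change around C4 and N2.

A: Four bonds change. C4-O6 breaks and N9-N2 breaks. C4-N9 forms and N2-O6 forms.

B: C4 and N2 stay bonded to each other in the drawing on the right.

A: They do. The methoxy group and N9 trade places across the link between C4 and N2. O6 ends up on N2, and N9, with its methyl and amino groups, ends up on C4. The chain at the end runs from the methyl group through O6, N2 and C4 to N9. New at the end are a nitrogen-oxygen bond and a second carbon-nitrogen bond at C4. Gone are the carbon-oxygen bond at C4 and the nitrogen-nitrogen bond between N2 and N9.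

B: Now the hydrogens on the methyl groups, on C4, on N2 and on the amino group.

A: They stay where they are drawn, and each of the four changing bonds runs between heavy atoms. At the transition state the reacting atoms C4, O6, N2 and N9 form a ring of four atoms. The level is ωB97M-V/def2-TZVP on geometries from B3LYP-D3(BJ)/def2-SVP in the gas phase throughout; each barrier is counted from the minimum at the reactant end of the path. Temperature 298.15 K; zero-point and thermal terms from a frequency calculation at B3LYP-D3(BJ)/def2-SVP. From electronic energy to free energy, the first reaction's barrier in kcal/mol reads 92.5 (electronic energy), 88.9 (zero-point energy added), 89.2 (enthalpy), 88.9 (free energy, harmonic, 1 atm), 88.6 (free energy, low modes after Grimme, 1 M).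

B: On to the second reaction. C3 bears H3, and C12 bears O14.

A: What goes in there has two rings that share two carbons. The three-membered ring is all carbon: C3, C12 and an unlabelled carbon. The five-membered ring runs from the unlabelled carbon through N7, C13 and O14 to C12, and its one double bond lies between N7 and C13. C3 is the methylene carbon of the three-membered ring, and H3 is one of its hydrogens. The remaining hydrogens sit on C12, on C13 and on the unlabelled carbon.

B: Follow H3 and O14.

A: C3-H3 breaks and N7-H3 forms. H3 thus travels from the ring carbon to the nitrogen. C12-O14 breaks, and the five-membered ring opens at that point.

B: Now the bonds around C13, and the bond between the two ring carbons that have lost their partners.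

A: C13-N7 drops to a single bond. O14-C13 rises to a double bond. C3-C12 rises to a double bond. At the end the three-membered ring is still there, now with a double bond in it. On its unlabelled carbon stands N7, which bears the former H3 and a formyl group made of C13 and O14. New at the end are the nitrogen-hydrogen bond, the ring double bond and the carbonyl group. At the transition state the reacting atoms H3, C3, C12, O14, C13 and N7 form a ring of six atoms. The second reaction's barrier in kcal/mol: electronic energy 88.0; with zero-point energy 83.1; enthalpy 83.3; free energy (harmonic, 1 atm) 83.0; free energy (low modes after Grimme, 1 M) 83.0. A move of the standard state from 1 atm to 1 M changes neither free-energy barrier: one species goes in and one saddle point comes out in each reaction. Apart from the standard state, the last step moves the first reaction's barrier by -0.3 and the second's by 0.0 kcal/mol: the low modes' treatment after Grimme.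

B: Put the two drawings side by side and begin at the oxygens.

A: Each reaction breaks a carbon-oxygen bond, and each starts with a methylene carbon among its reacting atoms. In the first reaction O6 finds a new partner in N2. In the second reaction O14 stays on C13 and ends as a carbonyl oxygen. Two bonds break in each reaction, while two form in the first reaction and one forms in the second reaction. The first reaction runs along an open chain and has double bonds on neither side. The second reaction starts from two rings with one double bond and ends with one ring and two double bonds.

B: Keep to the atoms at the changing bonds.

A: Going by those atoms, in the second reaction a hydrogen is among the atoms whose bonds form or break, in the first reaction none is; both start from one molecule and end as one; the two are paired because their electronic barriers lie within 5.0 kcal/mol, their heavy atoms within three, they share no molecule and are not of one class. The first reaction's barrier is the higher in both: by 4.5 kcal/mol in electronic energy and by 5.6 kcal/mol in free energy (low modes after Grimme, 1 M), a gap wider by 1.1 kcal/mol. Zero-point energy gives +1.3, the step to enthalpy +0.1, the step to free energy 0.0 and the last step -0.3 kcal/mol to the first reaction's barrier less the second's; a plus raises the first reaction's barrier against the second's. The largest of the four parts is that of zero-point energy; among pairs of this kind (a hydrogen at the changing bonds in one reaction alone; both from one molecule to one) chosen as this one is, computed alike, in which one step leads at all, it is that step in 74 of every 100. Adding zero-point energy moves the second reaction's barrier by -4.9 and the first reaction's by -3.6 kcal/mol: the second reaction's step is the lower.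

B: C3-H3 sits on the three-membered ring of the second reaction, beside C12.

A: Before anything changes the first reaction has eleven bonds to hydrogen as drawn, the second five. Above 2,500 cm-1 the first reaction has eleven modes in the reactant and eleven at the saddle point, the second five and four; in both the first count equals the number of bonds to hydrogen atoms; the second reaction has one such mode fewer at its saddle point and one bond to hydrogen that breaks, C3-H3; the first reaction has none fewer and none that breaks. Of the two zero-point steps the modes above 2,500 cm-1 give 0.0 in the first reaction and -4.6 kcal/mol in the second, the lower in the second reaction; all other modes together give -3.6 in the first and -0.3 kcal/mol in the second. In this pair, as in 79 of 100 of its kind, the lower zero-point step is that of the reaction with a hydrogen among the atoms whose bonds form or break; here every pair of the kind is counted, whichever step leads, and only the two zero-point steps are compared. The modes above 2,500 cm-1 are the stretches of the bonds to hydrogen; in the second reaction the hydrogen whose bond breaks has no such stretch at the saddle point, and that stretch's zero-point energy comes off the barrier; all other modes together close again 3.3 kcal/mol of the gap of 4.6 kcal/mol that the modes above 2,500 cm-1 put between the two zero-point steps.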